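In `C[C:5](=[O:3])[CH:2]=[C:10]=[O:7].[CH:4]#[CH:1]>>C[c:5]1[o:3][cH:4][cH:1][c:10](=[O:7])[cH:2]1`, which bonds have to change, and how high is the barrier of this step?

Two bonds have to be made, O3-C4 and C10-C1. The step drawn here, read from left to right, is a [4+2] cycloaddition of an alpha-oxoketene with an alkyne to a 4H-pyran-4-one.

Let us take the two molecules in turn, starting with `C[C:5](=[O:3])[CH:2]=[C:10]=[O:7]`. Its chain begins at a methyl group on C5. C5 also carries the ketone oxygen O3 and is joined by a single bond to C2. C2 carries one hydrogen and is joined by a double bond to C10, the ketene carbon, and C10 carries the oxygen O7. The partner is ethyne, `[CH:4]#[CH:1]`, in which C4 and C1 are joined by a triple bond and each carries one hydrogen.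

Now look at what the new bonds join. O3-C4 forms between the ketone oxygen and one end of ethyne. C10-C1 forms between the ketene carbon and the other end of ethyne. Nothing breaks outright in the drawn structures, and the remaining changes are changes of bond order. O3-C5 drops to a single bond. C2-C10 drops to a single bond as well. C5-C2 rises to a double bond. C4-C1 drops to a double bond.

What is new in the product is a six-membered ring of O3, C4, C1, C10, C2 and C5. O3 now has two ring neighbours, C5 and C4. The methyl group stays on C5, O7 stays on C10, and C2, C4 and C1 each keep their one hydrogen.

Both barriers are electronic energies in the gas phase, counted from the separated molecules, on geometries from B3LYP-D3(BJ)/def2-SVP. The barrier of this step: 14.6 kcal/mol at B3LYP-D3(BJ)/def2-SVP; 17.9 kcal/mol at B3LYP-D3(BJ)/def2-TZVP; the move, +3.3 kcal/mol. Of its class 47 steps are computed alike: for them that move has a median of +3.4 kcal/mol, and eight of ten lie between +2.9 kcal/mol and +4.1 kcal/mol: this step lies inside that span. A next step of this class computed alike: its barrier at B3LYP-D3(BJ)/def2-SVP plus the class's median, give or take 0.7 kcal/mol, is what to expect at B3LYP-D3(BJ)/def2-TZVP: it held in eight of ten or more of these steps. For this step too the sum came within the allowance: 18.0 kcal/mol, 0.1 kcal/mol from its barrier at B3LYP-D3(BJ)/def2-TZVP.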